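How far along its path does the saddle point of this step lie, and where does that stand among steps of its kind?

Begin at the reactant end of the path, before any bond has started to change. The whole step as drawn is `Fc1c(F)c(F)c([C:5]2=[CH:8][CH2:4][C:7](=[O:9])[CH2:6]2)c(F)c1F>>[O+:9]#[C-:7].Fc1c(F)c(F)c([C:5]([CH:8]=[CH2:4])=[CH2:6])c(F)c1F`. As drawn, from left to right, this step is a cheletropic loss of carbon monoxide from a cyclic ketone to a diene.

The reactant, `Fc1c(F)c(F)c([C:5]2=[CH:8][CH2:4][C:7](=[O:9])[CH2:6]2)c(F)c1F`, holds a five-membered ring made up only of carbon atoms: C4, C5, C6, C7 and C8. Start at the carbonyl carbon and go round. C7 carries O9 as the ketone oxygen and is bonded to two methylene carbons, C4 and C6. C4 is bonded on to C8, a carbon with one hydrogen. C6 is bonded on to C5, which has no hydrogen. C5 and C8 are joined by the one carbon-carbon double bond of the ring.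

Now the groups at the reacting atoms. C5 bears a pentafluorophenyl group, a benzene ring with a fluorine on each of its five free carbons. C8 bears only its hydrogen. The two methylene carbons therefore have different neighbours: C6 is bonded to the carbon that carries the pentafluorophenyl group, and C4 to the carbon that carries the hydrogen. C7 bears no hydrogen and no substituent beyond O9.

Next, what has to change between the two ends. The two bonds that break are C4-C7 and C6-C7, and both of them are at C7. C7 and O9 leave the ring as one small molecule, carbon monoxide, `[C-:7]#[O+:9]`, drawn with a triple bond, a formal positive charge on O9 and a formal negative charge on C7. The four remaining ring carbons make up an open chain, the diene `Fc1c(F)c(F)c([C:5]([CH:8]=[CH2:4])=[CH2:6])c(F)c1F`. Within that chain C4-C8 rises to a double bond, C5-C6 rises to a double bond, and C8-C5 drops to a single bond. The chain runs from the methylene end C4 through C8 and C5 to the methylene end C6. The pentafluorophenyl group stays on C5, which is now an inner carbon of the diene. Each of C4 and C6 keeps its two hydrogens, and C8 keeps its one.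

How far a bond has come means the share that it has made of its change in Wiberg bond order between the path's two ends; energies are electronic, at B3LYP-D3(BJ)/def2-SVP, in the gas phase, counted from the minimum at the reactant end of the path. 54.0 kcal/mol up to the saddle point, +30.7 kcal/mol from end to end of the path. The saddle point in numbers: C4-C7 2.19 Å (bond order 0.37) and C6-C7 2.07 Å (bond order 0.44). 58%: so far, on the mean, the two breaking bonds have come at the saddle point; over 389 steps of the class, computed alike, the median is 58%, and the middle eight tenths run from 56% to 60%: this step lies inside that span. These steps split at their median reaction energy, +28.9 kcal/mol: the less uphill half has its saddle points at a median of 57%, the other half at 58%: within a point of each other: in this class the two halves do not part; this step is of the more uphill half. Beside two other classes computed alike, from the most downhill on, each with its median reaction energy and the median of how far the bonds have come at its saddle points: a gas-phase four-centre addition of a single alcohol molecule across the two carbons of a ketene, 30 steps: -38.7 kcal/mol, 46%; a cycloreversion of a primary ozonide to a carbonyl oxide and a carbonyl compound, 32 steps: -10.1 kcal/mol, 54%; this step's class, 389 steps: +28.9 kcal/mol, 58%. Within 2 points of the median of this step's class: there lie eight of ten or more of its steps, and so much a next step of the class has to allow for. This step's reaction energy is better taken from ωB97M-V/def2-TZVP, which on the same geometries gives +25.7 kcal/mol. At ωB97M-V/def2-TZVP the median reaction energy for this step's class would be about +25 kcal/mol in place of +28.9 kcal/mol.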